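What barrier does each of the four ring-forming paths between `[CH2:8]=[CH:5]/[CH:2]=[CH:1]/SCC` and `CO/[CH:4]=[CH:3]/C#N` have, and what sets their transition states apart?

The same two molecules start every path. In the diene, C1 carries the ethylthio group and C8 is the methylene end; in the second molecule, C3 carries the cyano group and C4 the methoxy group. The paths differ in which ends meet. On the meta paths, drawn as `CCS/[CH:1]=[CH:2]/[CH:5]=[CH2:8].CO/[CH:4]=[CH:3]/C#N>>CCS[C@@H:1]1[CH:2]=[CH:5][CH2:8][C@H:3](C#N)[C@H:4]1OC`, C8-C3 forms and C1-C4 forms. On the ortho paths, drawn as `CCS/[CH:1]=[CH:2]/[CH:5]=[CH2:8].CO/[CH:4]=[CH:3]/C#N>>CCS[C@H:1]1[CH:2]=[CH:5][CH2:8][C@H:4](OC)[C@H:3]1C#N`, C8-C4 forms and C1-C3 forms. In all four, C2-C1 drops to a single bond, C8-C5 drops to a single bond, C3-C4 drops to a single bond, and C5-C2 gains double-bond character. Each pair then divides by name into endo and exo, with the cyano group as the reference, and the products are drawn as `CCS[C@@H]1C=CC[C@H](C#N)[C@H]1OC` for endo meta, `CCS[C@H]1C=CC[C@H](OC)[C@H]1C#N` for endo ortho, `CCS[C@@H]1C=CC[C@@H](C#N)[C@@H]1OC` for exo meta and `CCS[C@@H]1C=CC[C@H](OC)[C@H]1C#N` for exo ortho. At each transition state the reacting atoms form a ring of six atoms.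

In what comes now, the charges are IAO charges and the bond orders are of Wiberg's kind, in the IAO basis, at B3LYP-D3(BJ)/def2-SVP. Which of the four barriers is the lowest? How far have the two new bonds come at each transition state, and how evenly? Do the charges on C8 and C1 go with the barrier?

Take the endo meta path: on average the two forming bonds stand at 40% of their change in bond order at the transition state of the endo meta path, and the transition state of the endo meta path is early. The endo ortho path comes next: on average the two forming bonds stand at 40% of their change in bond order at the transition state of the endo ortho path, and the transition state of the endo ortho path is central. Then the exo meta path: on average the two forming bonds stand at 39% of their change in bond order at the transition state of the exo meta path, and the transition state of the exo meta path is early. Then the exo ortho path: on average the two forming bonds stand at 39% of their change in bond order at the transition state of the exo ortho path, and the transition state of the exo ortho path is early.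

How high is each barrier? Here the level is ωB97M-V/def2-TZVP//B3LYP-D3(BJ)/def2-SVP in the gas phase, energies are told in electronic energy and a barrier is measured from the separated molecules, save where something else is named. The four paths line up in the calculation, in rising order of the barrier in electronic energy above the separated molecules at ωB97M-V/def2-TZVP//B3LYP-D3(BJ)/def2-SVP in the gas phase: the exo meta path, 22.0 kcal/mol; the exo ortho path, 23.1 kcal/mol; the endo ortho path, 24.5 kcal/mol, and the endo meta path, 25.2 kcal/mol, about the same. Within the meta pair, the barrier in electronic energy above the separated molecules at ωB97M-V/def2-TZVP//B3LYP-D3(BJ)/def2-SVP in the gas phase of the exo meta path lies 3.2 kcal/mol below that of the endo meta path. Across the two names, the barrier in electronic energy above the separated molecules at ωB97M-V/def2-TZVP//B3LYP-D3(BJ)/def2-SVP in the gas phase of the endo ortho path lies 2.5 kcal/mol above that of the exo meta path. Between the two exo paths, the barrier in electronic energy above the separated molecules at ωB97M-V/def2-TZVP//B3LYP-D3(BJ)/def2-SVP in the gas phase of the exo ortho path lies 1.1 kcal/mol above that of the exo meta path, and the exo meta path is favoured over the exo ortho path, of the paths computed. This verdict belongs to ωB97M-V/def2-TZVP: only a minority of the levels tried names the same path.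

Take the methylene end C8, in rising order of the charge on C8 at the transition state: the endo ortho path, -0.28 e, and the exo ortho path, -0.27 e, about the same; the exo meta path, -0.24 e, and the endo meta path, -0.23 e, about the same. Does the charge on C8 go along with the barrier?

Among the four paths, in two of the three pairs that differ in both, the lower barrier in electronic energy above the separated molecules at ωB97M-V/def2-TZVP//B3LYP-D3(BJ)/def2-SVP in the gas phase goes with the less negative charge on C8 at the transition state, in the other one with the more negative: the two do not go one way together; in two further pairs the barrier differs though that charge does not.

Now C1, the end that carries the sulfur, in rising order of the charge on C1 at the transition state: the endo meta path, -0.27 e, and the exo meta path, -0.26 e, about the same; the exo ortho path, -0.22 e, and the endo ortho path, -0.21 e, about the same. Does the charge on C1 go along with the barrier?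

Among the four paths, in two of the three pairs that differ in both, the lower barrier in electronic energy above the separated molecules at ωB97M-V/def2-TZVP//B3LYP-D3(BJ)/def2-SVP in the gas phase goes with the more negative charge on C1 at the transition state, in the other one with the less negative: the two do not go one way together; in two further pairs the barrier differs though that charge does not.

The two new bonds come next. How even are they? In rising order of the synchronicity at the transition state: the exo ortho path, 0.58; the endo ortho path, 0.71; the endo meta path, 0.88, and the exo meta path, 0.90, about the same. For the ortho paths, at the transition state of the endo ortho path, C1-C3 is less advanced than C8-C4, and C8-C4 is further along than C1-C3 at the transition state of the exo ortho path.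

The two exo paths also have a barrier of 16.3 kcal/mol in electronic energy above the separated molecules at B3LYP-D3(BJ)/def2-SVP in the gas phase on the exo meta path and a barrier of 15.6 kcal/mol in electronic energy above the separated molecules at B3LYP-D3(BJ)/def2-SVP in the gas phase on the exo ortho path.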